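What must change here? In `C[Si](C)(C)C/C=[C:1]1\[CH2:8][C:2](=O)[O:6]1` the four-membered ring holds C1, C8, C2 and O6. C8-C1 breaks and C2-O6 breaks. C8-C2 rises to a double bond, and O6-C1 rises to a double bond. C1 keeps its double bond to the chain carbon that carries the trimethylsilylmethyl group. That leaves `C[Si](C)(C)CC=C=O` and `C=C=O`. As drawn, from left to right, this step is a [2+2] cycloreversion of a 4-alkylidene beta-lactone to two ketenes.

The saddle point and the minima on both sides were optimised at B3LYP-D3(BJ)/def2-SVP, and every other level here is a single point on those geometries. Two things have to be known. How high does the saddle point stand above the reactant? And how far does that number differ from one level to another? Unless something else is named, an energy here is an electronic energy at B3LYP-D3(BJ)/def2-SVP in the gas phase, and a barrier is counted from the reactant at its lowest located minimum. For the step as drawn, the calculation gives a barrier of 50.9 kcal/mol in electronic energy above the reactant at its lowest located minimum at B3LYP-D3(BJ)/def2-SVP in the gas phase.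

One level is one answer, and a sceptic asks for others. A single point on those structures brings a barrier of 57.3 kcal/mol in electronic energy above the reactant at its lowest located minimum at M06-2X/6-31G(d)//B3LYP-D3(BJ)/def2-SVP in the gas phase. Another single point returns a barrier of 55.7 kcal/mol in electronic energy above the reactant at its lowest located minimum at PBE0-D3(BJ)/def2-SVP//B3LYP-D3(BJ)/def2-SVP in the gas phase. Next come two single points that share a functional and differ in basis set. The one returns a barrier of 52.2 kcal/mol in electronic energy above the reactant at its lowest located minimum at ωB97X-D/6-311+G(d,p)//B3LYP-D3(BJ)/def2-SVP in the gas phase. The other returns a barrier of 53.0 kcal/mol in electronic energy above the reactant at its lowest located minimum at ωB97X-D/def2-TZVP//B3LYP-D3(BJ)/def2-SVP in the gas phase. The remaining single point gives a barrier of 52.9 kcal/mol in electronic energy above the reactant at its lowest located minimum at ωB97M-V/def2-TZVP//B3LYP-D3(BJ)/def2-SVP in the gas phase.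

Now the other end of the step. What separates the reactant from the two ketenes, each relaxed on its own? The starting figure is a reaction energy of 30.1 kcal/mol in electronic energy between the separate, relaxed molecules of the two sides at B3LYP-D3(BJ)/def2-SVP in the gas phase. Single points in the order used for the barriers bring a reaction energy of 35.7 kcal/mol in electronic energy between the separate, relaxed molecules of the two sides at M06-2X/6-31G(d)//B3LYP-D3(BJ)/def2-SVP in the gas phase, and then a reaction energy of 37.8 kcal/mol in electronic energy between the separate, relaxed molecules of the two sides at PBE0-D3(BJ)/def2-SVP//B3LYP-D3(BJ)/def2-SVP in the gas phase. The pair that shares a functional returns a reaction energy of 29.2 kcal/mol in electronic energy between the separate, relaxed molecules of the two sides at ωB97X-D/6-311+G(d,p)//B3LYP-D3(BJ)/def2-SVP in the gas phase, and then a reaction energy of 29.4 kcal/mol in electronic energy between the separate, relaxed molecules of the two sides at ωB97X-D/def2-TZVP//B3LYP-D3(BJ)/def2-SVP in the gas phase. The remaining level gives a reaction energy of 29.9 kcal/mol in electronic energy between the separate, relaxed molecules of the two sides at ωB97M-V/def2-TZVP//B3LYP-D3(BJ)/def2-SVP in the gas phase.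

One question is still open: by how much does each barrier differ from the one at the level of the geometry? Taking the levels in the order already used, set against B3LYP-D3(BJ)/def2-SVP, M06-2X/6-31G(d)//B3LYP-D3(BJ)/def2-SVP raises the barrier, counted from the reactant at its lowest located minimum, by 6.4 kcal/mol, both in electronic energy in the gas phase. Then, set against B3LYP-D3(BJ)/def2-SVP, PBE0-D3(BJ)/def2-SVP//B3LYP-D3(BJ)/def2-SVP raises the barrier, counted from the reactant at its lowest located minimum, by 4.8 kcal/mol, both in electronic energy in the gas phase. For the pair that shares a functional, set against B3LYP-D3(BJ)/def2-SVP, ωB97X-D/6-311+G(d,p)//B3LYP-D3(BJ)/def2-SVP raises the barrier, counted from the reactant at its lowest located minimum, by 1.2 kcal/mol, both in electronic energy in the gas phase, and set against B3LYP-D3(BJ)/def2-SVP, ωB97X-D/def2-TZVP//B3LYP-D3(BJ)/def2-SVP raises the barrier, counted from the reactant at its lowest located minimum, by 2.1 kcal/mol, both in electronic energy in the gas phase. Finally, set against B3LYP-D3(BJ)/def2-SVP, ωB97M-V/def2-TZVP//B3LYP-D3(BJ)/def2-SVP raises the barrier, counted from the reactant at its lowest located minimum, by 2.0 kcal/mol, both in electronic energy in the gas phase.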